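Let us begin with what sits on the reacting atoms in `CO[C:3]([O:5][C@@H:2](Oc1ccccc1)[CH:7]=[CH2:9])=[CH2:4]>>CO[C:3](=[O:5])[CH2:4][CH2:9]/[CH:7]=[CH:2]/Oc1ccccc1`. C3 carries a methoxy group and O5, and it has a double bond to the methylene end C4. C2 carries the phenoxy group and O5, and it also bears the vinyl group made of C7 and C9. Six atoms run in a chain from C4 through C3, O5, C2 and C7 to C9.

The step drawn here, read from left to right, is a Claisen-type [3,3]-sigmatropic rearrangement of an allyl vinyl or allyl aryl ether, sulfide or amine.

Reading across the arrow, we see that C4-C9 forms and O5-C2 breaks. C3-O5 rises to a double bond and C2-C7 rises to a double bond, while C4-C3 drops to a single bond and C7-C9 drops to a single bond. At the saddle point these six atoms form a ring, lying roughly as in the boat form of cyclohexane.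

What would we expect from these groups? The forecaster reasoned that the methoxy group on C3 would ease the step by favouring the forming carbonyl. The forecaster argued that the phenoxy group should support the positive character developing at C2. The boat arrangement was expected to push the other way through eclipsing along the forming and breaking bonds. For the overall energy, the forecaster expected the new ester carbonyl to drive the step downhill. It reasoned that losing one of the two oxygens on C2 would offset part of that gain. The product should also keep conjugation between the phenoxy group and its trans double bond.

Now we need a convention: here the level is ωB97M-V/def2-TZVP//B3LYP-D3(BJ)/def2-SVP in the gas phase, energies are told in electronic energy and a barrier is measured from the reactant at its lowest located minimum, save where something else is named. The calculation places the saddle point at a 23.5 kcal/mol barrier above the reactant at its lowest located minimum, in electronic energy at ωB97M-V/def2-TZVP//B3LYP-D3(BJ)/def2-SVP in the gas phase. As for the climb, the blind forecast of 29.0 kcal/mol for the barrier in electronic energy above the reactant at its lowest located minimum at ωB97M-V/def2-TZVP//B3LYP-D3(BJ)/def2-SVP in the gas phase was 5.5 kcal/mol too high.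

Let us walk through the kinds of energy. With the vibrational ground state counted, the climb comes out as a 22.4 kcal/mol barrier above the reactant at its lowest located minimum, in electronic energy with zero-point energy at ωB97M-V/def2-TZVP//B3LYP-D3(BJ)/def2-SVP in the gas phase. The enthalpy of activation is the enthalpy difference between the saddle point and the reactant, the heat taken up in reaching the saddle point at constant pressure. Here we write a 22.1 kcal/mol barrier above the reactant at its lowest located minimum, in enthalpy at ωB97M-V/def2-TZVP//B3LYP-D3(BJ)/def2-SVP in the gas phase. Next on the board comes a 23.5 kcal/mol barrier above the reactant at its lowest located minimum, in free energy (harmonic, 1 atm) at ωB97M-V/def2-TZVP//B3LYP-D3(BJ)/def2-SVP in the gas phase. Treating the low modes differently gives a 22.8 kcal/mol barrier above the reactant at its lowest located minimum, in free energy (low modes after Grimme, 1 atm) at ωB97M-V/def2-TZVP//B3LYP-D3(BJ)/def2-SVP in the gas phase. Changing the standard state, we have a 23.5 kcal/mol barrier above the reactant at its lowest located minimum, in free energy (harmonic, 1 M) at ωB97M-V/def2-TZVP//B3LYP-D3(BJ)/def2-SVP in the gas phase. The same change with the low modes treated as before gives a 22.8 kcal/mol barrier above the reactant at its lowest located minimum, in free energy (low modes after Grimme, 1 M) at ωB97M-V/def2-TZVP//B3LYP-D3(BJ)/def2-SVP in the gas phase.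

Where does the step lead? The path has a reaction energy that comes to -37.5 kcal/mol between the minima at the two ends of the path, in electronic energy at ωB97M-V/def2-TZVP//B3LYP-D3(BJ)/def2-SVP in the gas phase. The geometry method alone gives a reaction energy that comes to -38.2 kcal/mol between the minima at the two ends of the path, in electronic energy at B3LYP-D3(BJ)/def2-SVP in the gas phase. The step has a reaction energy that comes to -34.5 kcal/mol between the reactant and the product, each at its lowest located minimum, in electronic energy at ωB97M-V/def2-TZVP//B3LYP-D3(BJ)/def2-SVP in the gas phase. The blind forecast of -17.0 kcal/mol for the reaction energy in electronic energy between the reactant and the product, each at its lowest located minimum at ωB97M-V/def2-TZVP//B3LYP-D3(BJ)/def2-SVP in the gas phase was 17.5 kcal/mol too high.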